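`c1cc(-c2ccoc2)[n:7][c:8]([N:2]=[N+:5]=[N-:3])c1>>c1cc(-c2ccoc2)[n:7]2[n:3][n:5][n:2][c:8]2c1`

`COC(=O)c1ccc(-c2ccc[c:8]([N:2]=[N+:5]=[N-:3])[n:7]2)cc1>>COC(=O)c1ccc(-c2ccc[c:8]3[n:2][n:5][n:3][n:7]23)cc1`

Read from left to right, both reactions drawn here are of one class: each is an azide-tetrazole ring closure.

The single change between the two structures is one group on the pyridine ring: the 3-furyl member carries a 3-furyl group, and the 4-(methoxycarbonyl)phenyl member carries a benzene ring with a methyl ester group para to its bond to the pyridine. The rest of each reactant is the same. The ring nitrogen is N7, and its neighbour C8 bears an azide chain of three nitrogens. N2 is bonded to C8, N5 stands in the middle with a formal positive charge, and N3 is the chain end with a formal negative charge. The reacting atoms are the same in both reactions. The chain end N3 bonds to the ring nitrogen: N7-N3 forms, and no bond breaks as drawn. The chain stays attached to C8 through N2, so the new bond closes a ring through N7, C8, N2, N5 and N3. The changed group stands on the other ring carbon bonded to N7, on the opposite side of N7 from C8. It therefore sits next to N7, an atom that gains a bond, while the carbon bearing it neither gains nor loses one. Each product is a fused bicycle without formal charges: a five-membered tetrazole ring of four nitrogens and one carbon shares an edge with the six-membered ring, and the changed group remains in its place.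

The barriers are given in electronic energy, all of them at B3LYP-D3(BJ)/def2-SVP; both media use one set of geometries, optimised in the gas phase; both members' barriers are counted from the reactant at its lowest located minimum; gaps of 1.0 kcal/mol or less are left uncalled.

In the gas phase, the 3-furyl member has a barrier of 19.6 kcal/mol and the 4-(methoxycarbonyl)phenyl member one of 20.9 kcal/mol: the two lie 1.3 kcal/mol apart, and the 3-furyl member has the lower barrier.

The barriers in a conductor-like polarizable continuum model of acetonitrile are 18.7 kcal/mol for the 3-furyl member and 19.6 kcal/mol for the 4-(methoxycarbonyl)phenyl member; the gap, 0.9 kcal/mol, is too close to call.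

The change from the gas phase to the conductor-like model of acetonitrile moves the 3-furyl member's barrier by -0.9 kcal/mol and the 4-(methoxycarbonyl)phenyl member's by -1.3 kcal/mol; the 4-(methoxycarbonyl)phenyl member's barrier less the 3-furyl member's makes a gap of +1.3 kcal/mol before the change and of +0.9 kcal/mol after, a move of 0.4 kcal/mol.

Taking the counted pairs of the class together, 424 pairs of 368 reactions, barriers move by 1.0 kcal/mol in the median, gaps by 0.3 kcal/mol, each taken without its sign; in eight of ten pairs the gap moves by 0.5 kcal/mol at most; of the 82 pairs whose gap is called in the gas phase, the order in the conductor-like model of acetonitrile is the same in 59, the reverse in none and too close to call in 23; the count takes in this pair too.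

For a further pair of this class, what the gap is in the gas phase serves as the estimate in the conductor-like model of acetonitrile, and eight of ten stay within 0.5 kcal/mol of that; a single barrier is another matter: its median move, 1.0 kcal/mol, is at least twice the gap's, 0.3 kcal/mol; how true the continuum model is lies outside these numbers.

Here the gap moves by 0.4 kcal/mol, which is within the allowance of 0.5 kcal/mol; the 3-furyl member has the lower barrier in the gas phase; in the conductor-like model of acetonitrile the two are too close to call.

How often such an estimate holds was counted on some computed cases of the class; for further cases it may hold less often.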